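`Cc1nc2C[CH2:6][N:4]([C@H:2](COc3ccc(OC)cc3)c2s1)[C:7]([c:5]1[cH:3]ccc(Cl)c1)=[O:1]`

The fused thiazole ring system, the methoxyphenoxymethyl arm on C2 and the chlorinated aryl ring on C7 keep all their bonds on both sides of the step, and a single drawing serves for start and end: `Cc1nc2C[CH2:6][N:4]([C@H:2](COc3ccc(OC)cc3)c2s1)[C:7]([c:5]1[cH:3]ccc(Cl)c1)=[O:1]`

The motion is a rotation around the carbon-nitrogen bond of a tertiary amide. The moving part is C7-N4, which joins the carbonyl carbon C7 to the ring nitrogen N4, and N4 also carries the branched C2 and the methylene C6. The source of both energies and geometries is OrbMol v2 (a neural network potential).

The forecaster took C7-N4 as a partial double bond, held by the overlap of the nitrogen lone pair with the carbonyl, and counted the barrier as mostly the price of losing that overlap. A simple tertiary amide served as the reference, and the aryl ring on C7 was judged to compete weakly with N4 for the carbonyl, which took a little off the cost. With no ortho substituent on that ring there seemed to be no strong buttressing, yet the branched C2 on N4 strained the starting geometry, and twisting was thought to relieve part of that strain. For the end, the forecaster noted that C2 came to lie beside the aryl group, a more crowded place, while the aryloxymethyl arm stayed roughly axial in both forms. Contacts between the aromatic rings were expected to offset part of the penalty, which left the end only slightly above the start. At the saddle point the forecaster pictured a pyramidal nitrogen and lost resonance, and with them a clearly stretched axis.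

The potential was built to copy ωB97M-V/def2-TZVPD. The side of O1 is held by C2 at the outset and by C6 at the finish. Numbers mean gas-phase electronic energy, measured from the first minimum. The computation returns a barrier of 5.2 kcal/mol. The barrier comes from a single initial conformer. On the barrier the forecaster offered 13.5 kcal/mol, which is 8.3 kcal/mol too high. The step ends 3.6 kcal/mol above its start, which leaves a barrier of 1.6 kcal/mol for the way back. The guess of 0.7 kcal/mol for end minus start ended up 2.9 kcal/mol too low. C7-N4 is 1.38 Å at the outset, 1.44 Å at the top and 1.39 Å at the finish. The guess of 1.45 Å for the axis at the saddle point proved 0.01 Å too long. C7-O1 is 1.21 Å at the top, against 1.22 Å at the outset and 1.22 Å at the finish. The angle sum at N4 moves from 354° through about 330° at the top to 350°. The dihedral angle O1-C7-N4-C6 passes from about 145° through 46° at the top to about 10°, and the torsion angle O1-C7-N4-C2 goes from about -10° at the outset to -76° at the top and to about -130° at the finish. At the top both groups on N4 lean toward O1, one on each face of the carbonyl plane. The group joined through C7-C5 turns as well: the departure from flat about C7-C5 goes from about 50° at the outset to about 10° at the top and to about 40° at the finish. Only one of the two paths over the top was computed.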